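The forecaster thought of a Wolff rearrangement the moment it saw the structures. I start with the drawing alone. The reaction is `CC(C)C[CH2:2][C:4](=O)[CH:1]=[N+:8]=[N-:7]>>CC(C)C[CH2:2][CH:1]=[C:4]=O.[N:8]#[N:7]`. I go through the reactant, `CC(C)C[CH2:2][C:4](=O)[CH:1]=[N+:8]=[N-:7]`, atom by atom. C4 is the carbonyl carbon. C1 sits next to it, keeps its one hydrogen and carries the two nitrogens. N8 is attached to C1 with a formal positive charge, and N7 stands at the end with a formal negative one. C2 is the methylene carbon on the other side of C4, and the branched chain hangs from it.

The products are `CC(C)C[CH2:2][CH:1]=[C:4]=O` and `[N:8]#[N:7]`. What must happen? I compare the two sides. C2 is bonded to C4 at the start and to C1 at the end. So C2-C1 forms and C2-C4 breaks. C1-N8 breaks too. That makes one bond formed and two broken. C4-C1 rises to a double bond, and C4 keeps its oxygen, so C1, C4 and the oxygen end up as a chain with two double bonds. N8 and N7 leave as a molecule of nitrogen.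

Next I follow the forecaster. The forecaster pictured C2 sliding over to C1 with its bonding pair as the nitrogen left. It judged that a primary alkyl carbon would migrate neither especially fast nor with electronic help. It reasoned that the barrier should fall in the range usual for thermal rearrangements of diazoketones. The forecaster thought that delocalisation across the diazo and carbonyl groups would stabilise the reactant. It argued that the step would need a suitable conformer. For the geometry, the forecaster expected nitrogen loss to lead. It reasoned that C1-N8 would be substantially stretched at the saddle point, while the alkyl shift would have only begun. The forecaster inferred that the forming C2-C1 distance should still be long. It expected C2-C4 to stay close to a normal single bond. The forecaster concluded that the structure would still look like the diazoketone with a loosened nitrogen, and that the transition state would be early.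

I turn to the calculation now, and I take the barrier straight away. I need the convention in place before any energy. The level is ωB97M-V/def2-TZVP//B3LYP-D3(BJ)/def2-SVP in the gas phase and the energies are given in electronic energy, unless something else is named; a barrier is counted from the reactant at its lowest located minimum. How high is the climb? On the geometries optimised at B3LYP-D3(BJ)/def2-SVP, the saddle point's and those of the minima on both sides, the barrier in electronic energy above the reactant at its lowest located minimum in the gas phase comes to 43.1 kcal/mol at B3LYP-D3(BJ)/def2-SVP, 40.6 kcal/mol at B3LYP/6-31G(d), 39.9 kcal/mol at B3LYP-D3(BJ)/6-31G(d), 44.8 kcal/mol at ωB97X-D/def2-SVP and 34.2 kcal/mol at ωB97M-V/def2-TZVP. The blind forecast of 28.0 kcal/mol for the barrier in electronic energy above the reactant at its lowest located minimum at ωB97M-V/def2-TZVP//B3LYP-D3(BJ)/def2-SVP in the gas phase lies 6.2 kcal/mol under the calculated value.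

Does the medium move it? Going from the gas phase to the SMD (solvation model based on density) continuum model of acetonitrile at B3LYP-D3(BJ)/def2-SVP, in electronic energy, moves the barrier, counted from the reactant at its lowest located minimum, by 0.1 kcal/mol, which counts as about the same. Going from the gas phase to the SMD (solvation model based on density) continuum model of toluene at B3LYP-D3(BJ)/def2-SVP, in electronic energy, moves the barrier, counted from the reactant at its lowest located minimum, by 0.6 kcal/mol, which counts as about the same. And the far side of the step? I write down a reaction energy of -32.4 kcal/mol in electronic energy between the separate, relaxed molecules of the two sides at ωB97M-V/def2-TZVP//B3LYP-D3(BJ)/def2-SVP in the gas phase. Does the path pause on the way? The path has a single stage.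

Now the geometry. I take the three bonds in turn and commit to each one. I start with the bond that C2 leaves. The calculation has C2-C4 measuring 1.52 Å at the reactant end of the path and C2-C4 measuring 1.60 Å at the transition state. The forecast of 1.62 Å for C2-C4 is 0.02 Å longer than the calculated value and counts as a hit.

Now the bond that C2 enters. The optimised structures give C2-C1 measuring 1.52 Å at the product end of the path and C2-C1 measuring 2.23 Å at the transition state. The forecast of 2.10 Å for C2-C1 is 0.13 Å shorter than the calculated value and counts as a hit.

The bond to the nitrogen remains. I find C1-N8 measuring 1.31 Å at the reactant end of the path and C1-N8 measuring 2.11 Å at the transition state.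

Lengths alone leave me short of the electrons, so I need one more convention. By bond order is meant the Wiberg bond order in the IAO basis, by charge the IAO charge, at B3LYP-D3(BJ)/def2-SVP. The three bonds that form or break carry a bond order of 0.26 for C1-N8 at the transition state, a bond order of 0.79 for C2-C4 and a bond order of 0.18 for C2-C1. The other two changing bonds carry a bond order of 1.39 for C4-C1 and a bond order of 2.90 for N8-N7.

Two atoms deserve a look, the ones joined by the bond that breaks. N8 shows 0.26 e on N8 at the reactant end of the path and 0.03 e on N8 at the transition state. C1 shows -0.30 e on C1 at the reactant end of the path and -0.24 e on C1 at the transition state.

How far has each bond come? C1-N8 has covered 81% of the way to its product bond order. C2-C4 has covered 19% of the way to its product bond order. C2-C1 has covered 18% of the way to its product bond order. Along the path C1-N8 changes before C2-C1, and along the path C2-C4 lags behind C1-N8.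

One question remains, the look of the saddle point as a whole. The three forming and breaking bonds have made 39% of their change in bond order on average at the transition state. The blind forecast that the transition state would be early holds: this is an early transition state.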